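`CO[C:9]([O:6][CH2:1][C:4](c1cccc(C(F)(F)F)c1)=[CH2:8])=[S:2]>>CO[C:9](=[O:6])[S:2][CH2:8][C:4](c1cccc(C(F)(F)F)c1)=[CH2:1]`

`CO[C:9]([O:6][CH2:1][C:4](c1ccccc1)=[CH2:8])=[S:2]>>CO[C:9](=[O:6])[S:2][CH2:8][C:4](c1ccccc1)=[CH2:1]`

The two reactions shown share their class: either one, taken from left to right as drawn, is a [3,3] rearrangement of an O-allylic thiono compound to the S-allylic thiolo compound, drawn as one step.

The 3-(trifluoromethyl)phenyl member carries a trifluoromethyl group on its benzene ring, and the phenyl member has a hydrogen at that ring position. Nothing else differs between the two structures.

On the left-hand side of each reaction, C9 bears a methoxy group, a double bond to S2 and a single bond to O6. O6 is bonded to the methylene carbon C1, C1 is bonded to C4, and C4 bears the benzene ring and a double bond to the terminal methylene carbon C8. The right-hand side of each reaction is an isomer of its left-hand side, and the bond changes are the same for both members. The new bond is S2-C8, and O6-C1 is lost. C9-O6 rises to a double bond, and S2-C9 drops to a single bond. C1-C4 rises to a double bond, and C4-C8 drops to a single bond. C1 is now the terminal methylene carbon, and C8 is the methylene carbon on sulfur.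

The benzene ring stands on C4 on both sides, and C4 is an atom whose bonds change. The trifluoromethyl group is further off: it stands on the ring carbon meta to the ring carbon bonded to C4, on the left-hand side and on the right-hand side alike.

Reaction energies are ranked with their signs, the more negative being the lower, and not ranked at 1.0 kcal/mol or less apart; the four numbers rest on the structures optimised in the gas phase; neither the kind of energy nor the level changes: each number is an electronic reaction energy at B3LYP-D3(BJ)/def2-SVP; right-hand side less left-hand side, taken between the reactant and the product, each at its lowest located minimum: that is either member's reaction energy.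

For the reaction energy in the gas phase the calculation returns -18.5 kcal/mol for the 3-(trifluoromethyl)phenyl member and -15.3 kcal/mol for the phenyl member, so that the 3-(trifluoromethyl)phenyl member lies 3.2 kcal/mol lower.

Taken in a conductor-like polarizable continuum model of acetonitrile, the reaction energy is -16.4 kcal/mol in the 3-(trifluoromethyl)phenyl member's case and -15.3 kcal/mol in the phenyl member's, so that the 3-(trifluoromethyl)phenyl member lies 1.1 kcal/mol lower.

On paper, the phenyl member's reaction forwards and the 3-(trifluoromethyl)phenyl member's backwards add up to an exchange, whose energy is the phenyl member's reaction energy less the 3-(trifluoromethyl)phenyl member's.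

As the medium changes, the 3-(trifluoromethyl)phenyl member's reaction energy shifts by +2.1 kcal/mol, the phenyl member's by 0.0 kcal/mol; the difference was +3.2 kcal/mol and becomes +1.1 kcal/mol: a change of 2.1 kcal/mol.

For this class the count runs over 143 pairs, which draw on 121 reactions: a pair's difference changes by a median of 0.3 kcal/mol, against 0.4 kcal/mol for a reaction energy alone, both as sizes; in eight pairs out of ten the change is 0.6 kcal/mol or less; of 64 pairs with a lower member in the gas phase, that member is still the lower in the conductor-like model of acetonitrile in 52, the other one in none, and the call is too close in 12; that count includes this pair.

On a further pair from this class, carry the difference in the gas phase over unchanged; eight times out of ten the difference in the conductor-like model of acetonitrile lies within 0.6 kcal/mol of that; of the 64 ranked pairs the ranking survives in 52; for a single reaction energy the median shift is 0.4 kcal/mol, above the difference's 0.3 kcal/mol yet under two times that; the accuracy of the continuum model is not what these counts test.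

In this pair the difference changes by 2.1 kcal/mol, outside the rule's 0.6 kcal/mol; the ranking is the same both times: the 3-(trifluoromethyl)phenyl member lies lower in the gas phase and in the conductor-like model of acetonitrile.

How often such an estimate holds was counted on some computed cases of the class; for further cases it may hold less often.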